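Two bonds have to be made in `Clc1cccc([C:5]#[N+:7][O-:4])c1.C[C:8]#[C:3]Br>>C[c:8]1[o:4][n:7][c:5](-c2cccc(Cl)c2)[c:3]1Br`: C5-C3 and O4-C8. None of the bonds in the drawing breaks outright. C5 and O4 are the termini of `[O-:4][N+:7]#[C:5]c1cccc(Cl)c1`, with the chlorophenyl ring on C5, and C3 and C8 are the alkyne carbons of `C[C:8]#[C:3]Br`, with bromine on C3 and the methyl group on C8. N7 stands between C5 and O4, and at the saddle point the reacting atoms form a ring of five atoms.

The step drawn here, read from left to right, is a 1,3-dipolar cycloaddition of a nitrile oxide to an alkyne.

The saddle point and the minima on both sides were optimised at B3LYP-D3(BJ)/def2-SVP in gas phase, and every other level in this discussion is a single point on those geometries. Two questions are open. How high is the barrier on these structures, and what is the reaction energy? And how far do those two numbers differ from level to level, with the structures left as they are?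

For what comes next, energies are given in electronic energy at B3LYP-D3(BJ)/def2-SVP in the gas phase and a barrier is counted from the separated molecules, unless something else is named. The optimised structures carry a barrier of 11.6 kcal/mol in electronic energy above the separated molecules at B3LYP-D3(BJ)/def2-SVP in the gas phase. The whole step comes with a reaction energy that comes to -83.5 kcal/mol in electronic energy between the separate, relaxed molecules of the two sides at B3LYP-D3(BJ)/def2-SVP in the gas phase.

Now the single points, one level at a time. The opening single point returns a barrier of 17.4 kcal/mol in electronic energy above the separated molecules at B3LYP/6-31G(d)//B3LYP-D3(BJ)/def2-SVP in the gas phase. For the whole step, it yields a reaction energy that comes to -79.8 kcal/mol in electronic energy between the separate, relaxed molecules of the two sides at B3LYP/6-31G(d)//B3LYP-D3(BJ)/def2-SVP in the gas phase. With B3LYP-D3(BJ)/def2-SVP as the reference, B3LYP/6-31G(d)//B3LYP-D3(BJ)/def2-SVP gives a barrier, counted from the separated molecules, that is 5.8 kcal/mol higher, in electronic energy in the gas phase.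

The same basis set under another functional gives a barrier of 15.6 kcal/mol in electronic energy above the separated molecules at M06-2X/6-31G(d)//B3LYP-D3(BJ)/def2-SVP in the gas phase. The step as a whole then stands at a reaction energy that comes to -90.7 kcal/mol in electronic energy between the separate, relaxed molecules of the two sides at M06-2X/6-31G(d)//B3LYP-D3(BJ)/def2-SVP in the gas phase. With B3LYP-D3(BJ)/def2-SVP as the reference, M06-2X/6-31G(d)//B3LYP-D3(BJ)/def2-SVP gives a barrier, counted from the separated molecules, that is 4.0 kcal/mol higher, in electronic energy in the gas phase.

That functional with another basis set gives a barrier of 19.4 kcal/mol in electronic energy above the separated molecules at M06-2X/def2-TZVP//B3LYP-D3(BJ)/def2-SVP in the gas phase. The whole step here comes with a reaction energy that comes to -81.8 kcal/mol in electronic energy between the separate, relaxed molecules of the two sides at M06-2X/def2-TZVP//B3LYP-D3(BJ)/def2-SVP in the gas phase. With B3LYP-D3(BJ)/def2-SVP as the reference, M06-2X/def2-TZVP//B3LYP-D3(BJ)/def2-SVP gives a barrier, counted from the separated molecules, that is 7.8 kcal/mol higher, in electronic energy in the gas phase.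

Two levels remain. The first of them assigns the saddle point a barrier of 12.6 kcal/mol in electronic energy above the separated molecules at PBE0-D3(BJ)/def2-SVP//B3LYP-D3(BJ)/def2-SVP in the gas phase, and the step a reaction energy that comes to -90.4 kcal/mol in electronic energy between the separate, relaxed molecules of the two sides at PBE0-D3(BJ)/def2-SVP//B3LYP-D3(BJ)/def2-SVP in the gas phase. With B3LYP-D3(BJ)/def2-SVP as the reference, PBE0-D3(BJ)/def2-SVP//B3LYP-D3(BJ)/def2-SVP moves the barrier, counted from the separated molecules, by no more than 1.0 kcal/mol, in electronic energy in the gas phase: the two values count as about the same.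

The last single point assigns the saddle point a barrier of 15.5 kcal/mol in electronic energy above the separated molecules at ωB97M-V/def2-TZVP//B3LYP-D3(BJ)/def2-SVP in the gas phase, and the step a reaction energy that comes to -87.9 kcal/mol in electronic energy between the separate, relaxed molecules of the two sides at ωB97M-V/def2-TZVP//B3LYP-D3(BJ)/def2-SVP in the gas phase. With B3LYP-D3(BJ)/def2-SVP as the reference, ωB97M-V/def2-TZVP//B3LYP-D3(BJ)/def2-SVP gives a barrier, counted from the separated molecules, that is 3.9 kcal/mol higher, in electronic energy in the gas phase.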